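`[Pd+:6]<-1([C@H:5]([CH2:3]c2c3ccncc3c(N)cc2)C(=O)OC)<-[P:4](C(C)C)(CC[P:1]1(C(C)C)C(C)C)C(C)C`

Next to Pd6 sit the phosphorus atoms P1 and P4 and the carbon C5, which bears a methyl ester and is bonded to C3, and C3 in turn bears an isoquinoline ring with an amino group. The amino group and the ring nitrogen stand far out on that ring, and the drawing gives them no bond to Pd6. The step in question is this: `[Pd+:6]<-1([C@H:5]([CH2:3]c2c3ccncc3c(N)cc2)C(=O)OC)<-[P:4](C(C)C)(CC[P:1]1(C(C)C)C(C)C)C(C)C>>[PdH+:6]<-1<-2(<-[CH:5](=[CH:3]1c1c3c(c(cc1)N)cncc3)C(OC)=O)<-[P:1](C(C)C)(C(C)C)CC[P:4]2(C(C)C)C(C)C`.

The step is the loss of a beta hydrogen from a cationic palladium alkyl to the metal. The ligands on Pd6 at the start include bis(diisopropylphosphino)ethane. Energies and structures were computed with a neural network potential named OrbMol v2. A reader of the drawing needs its conventions first. An arrow in the drawing marks a ligand atom that lends electrons to the metal, and arrows from neighbouring carbons stand for one side-on hold. As drawn, Pd6-H3 forms, and C3-H3 breaks; C3 joins Pd6 as part of the bound alkene. C5 is a stereocentre in the starting form and loses that status once it belongs to the alkene.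

The drawing leaves several matters open, and each can be put as a question. Which further atoms touch Pd6 in the starting form? The drawing omits it, but at the start H3 and C3 are already held by Pd6, an agostic contact. Which atoms stand opposite which on the metal? On Pd6, C5 lies opposite P1 at the start and the former H3 opposite P4 at the end, and no rearranged form was calculated. How do the ester and the isoquinoline ring sit on the alkene? The bound alkene ends with its two groups on one side of the double bond. What charge does the complex carry? The whole is a cation with one charge, computed without a counterion.

The shape along the path is best read outward from the moving hydrogen. C3-H3 is 1.17 Å in the starting form and 1.75 Å at the top of the barrier. At the top of the barrier Pd6-H3 is 1.59 Å, in the final form 1.57 Å. The carbons held by the metal come next. Pd6-C3 is 2.36 Å in the starting form and 2.32 Å at the top of the barrier. At the top of the barrier Pd6-C5 comes to 2.16 Å; it is 2.06 Å in the starting form and 2.28 Å in the final form. The drawing turns the single bond C5-C3 into a double bond. C5-C3 comes to 1.41 Å at the top of the barrier, against 1.50 Å in the starting form and 1.37 Å in the final form. The phosphorus atoms take part as well. Pd6-P4 comes to 2.34 Å at the top of the barrier, against 2.26 Å in the starting form and 2.37 Å in the final form. At the top of the barrier Pd6-P1 stands at 2.29 Å; it is 2.34 Å in the starting form and 2.24 Å in the final form.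

OrbMol v2 aims to copy ωB97M-V/def2-TZVPD; a small network trained at that level on similar steps corrected the electronic energies. The energies of the same forms follow from that treatment. The zero is the starting form, with gas-phase electronic energy, unless noted. Going forward, the path crosses a saddle point 7.6 kcal/mol above the start in electronic energy and carries a free energy barrier of 6.8 kcal/mol at 298 K and one atmosphere (Grimme's treatment of low modes). One starting conformer stands behind the barrier. The end lies 4.8 kcal/mol above the start in electronic energy. In free energy at 298 K, the end minus the start is 4.3 kcal/mol. Any answer must state the limits on these numbers. In one direction, forward or back, the barrier lies near the method's error. The correction enters the electronic energy only, and the thermal terms are the potential's own. The electronic energies hold no zero-point energy, while a hydrogen moves in this step. Just this step of the cycle was computed.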